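Notes to self on the azide plus alkene ring closure, `N#CC[N:1]=[N+:3]=[N-:4].C[C:7](C#N)=[CH2:9]>>C[C@:7]1(C#N)[N:1](CC#N)[N:3]=[N:4][CH2:9]1`.

Start with what sits where. In the azide `N#CC[N:1]=[N+:3]=[N-:4]` the nitrogen N1 carries a methylene group that in turn carries a cyano group; N3 is the middle nitrogen with the formal positive charge, and N4 is the terminal nitrogen with the formal negative charge. In the alkene `C[C:7](C#N)=[CH2:9]` the carbon C7 bears both a methyl group and a cyano group, while C9 is a plain methylene end with nothing but hydrogens on it. The substituted nitrogen N1 is therefore matched with the substituted carbon C7, and the bare terminal nitrogen N4 with the bare carbon C9.

The product `C[C@:7]1(C#N)[N:1](CC#N)[N:3]=[N:4][CH2:9]1` is a five-membered ring. Two bonds form: N1-C7 is a new bond and N4-C9 is a new bond. Within the partners, C7-C9 drops to a single bond and N1-N3 drops to a single bond as drawn, and N3 and N4 end up without formal charges. C7 becomes a stereocentre with four different neighbours. The reacting atoms at the transition state form a ring of five atoms.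

Questions I want answered by walking the path. Where on the path does the transition state lie? How high is it? Do the bond changes come in a single sweep or in separate phases? Where does each of the two new bonds stand at the points I look at?

Conventions, so I do not trip over them later: bond orders are Wiberg bond orders in the IAO basis, and what follows is electronic energy at B3LYP-D3(BJ)/def2-SVP in the gas phase wherever nothing else is named, with each barrier counted from the complex of the two partners.

On the shape of the path, along the path the bonds change in one stage.

Now a point on the way up. The things to look at are the two gaps between the azide ends and the alkene carbons, and the energy paid there: at 25% of the stretch of the path in which the bonds change the electronic energy at B3LYP-D3(BJ)/def2-SVP in the gas phase is 19.6 kcal/mol above the complex of the two partners, with N1-C7 at 2.37 Å (bond order 0.13), N4-C9 at 2.27 Å (0.20).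

Next thing to locate is the top. In the calculation the transition state comes at 44% of the stretch of the path in which the bonds change, and judged by how far the bond changes have come, the transition state is early. The height of that point comes out as a 22.9 kcal/mol barrier in electronic energy above the complex of the two partners at B3LYP-D3(BJ)/def2-SVP in the gas phase. A single-point energy on the same geometry yields a 27.0 kcal/mol barrier in electronic energy above the complex of the two partners at ωB97M-V/def2-TZVP//B3LYP-D3(BJ)/def2-SVP in the gas phase.

For each new bond separately, where is its midpoint of change? For the bond at the substituted ends, N1-C7 is half changed at 61% of the stretch of the path in which the bonds change. For the bond at the unsubstituted ends, N4-C9 is half changed at 49% of that stretch.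

Last stop is the product end of the stretch. What to check here is whether the two ring-closing contacts now have the lengths of ordinary single bonds, and where the energy stands relative to the starting complex: at 99% of the stretch of the path in which the bonds change the electronic energy at B3LYP-D3(BJ)/def2-SVP in the gas phase is 7.8 kcal/mol below the complex of the two partners, with N1-C7 at 1.61 Å (bond order 0.86), N4-C9 at 1.49 Å (0.98).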